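Start with the left side, `N#CC[C:5]1=[CH:8][CH2:3][CH2:1]1`: the cyanomethyl group sits on C5, one end of the ring double bond, and C8, the other end, carries one hydrogen. C3 and C1 are the two ring methylene carbons, each with two hydrogens and nothing else beyond the ring. Whole step as drawn: `N#CC[C:5]1=[CH:8][CH2:3][CH2:1]1>>N#CC[C:5]([CH:8]=[CH2:3])=[CH2:1]`. As drawn, from left to right, this step is an electrocyclic ring opening of a cyclobutene.

Keep the labels straight, since they are easy to misread here. Going round the ring, the order is C5, C8, C3, C1 and back to C5. So C1 is the methylene next to the substituted carbon, and C3 is the methylene next to the carbon with the hydrogen. The ring in `N#CC[C:5]1=[CH:8][CH2:3][CH2:1]1` has four members and one substituent. That substituent is joined to C5 through its own methylene carbon, which puts the cyano group one carbon away from the ring. Neither that methylene nor the cyano group carries a label: as drawn, none of their bonds changes.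

Now the bonds. C3-C1, the ring bond between the two methylene carbons, breaks, and the ring is lost. C3-C8 rises to a double bond. C5-C1 rises to a double bond. C8-C5 drops to a single bond. No new connection between atoms appears anywhere in the step.

New in `[CH2:3]=[CH:8][C:5](=[CH2:1])CC#N` is the open diene chain: C1 and C3 are now its two methylene ends, and the cyanomethyl group sits on C5, an inner carbon of that chain, with C8 as the other inner carbon, still carrying its hydrogen.

Counted from the reactant at its lowest located minimum: electronic energies, gas phase, geometries from B3LYP-D3(BJ)/def2-SVP throughout. From M06-2X/def2-TZVP to ωB97M-V/def2-TZVP this step's barrier goes from 38.2 kcal/mol to 38.3 kcal/mol: by +0.1 kcal/mol. Over 208 steps of the class, computed alike, that change has a median of +0.3 kcal/mol; its middle eight tenths run from 0.0 kcal/mol to +0.9 kcal/mol: this step lies inside that span. Between M06-2X/def2-TZVP and ωB97M-V/def2-TZVP the class's median move is small, +0.3 kcal/mol: on a next step of this class computed alike it is the allowance that counts: 0.6 kcal/mol around the barrier at M06-2X/def2-TZVP with the median added, as in eight of ten or more of these steps. Tried on this step: 38.5 kcal/mol expected, 38.3 kcal/mol found at ωB97M-V/def2-TZVP: off by 0.2 kcal/mol, inside the allowance.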